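`N#CC[N:8]=[N+:5]=[N-:9].COC(=O)O[CH:1]=[C:2](C)C`

The ring in which the bonds change at the saddle point holds five atoms, N8, N5 and N9 of the azide and C1 and C2 of the alkene, in the step `N#CC[N:8]=[N+:5]=[N-:9].COC(=O)O[CH:1]=[C:2](C)C>>COC(=O)O[C@H:1]1[N:9]=[N:5][N:8](CC#N)[C:2]1(C)C`. As drawn, from left to right, this step is a 1,3-dipolar cycloaddition of an azide to an alkene.

In `N#CC[N:8]=[N+:5]=[N-:9]` the end nitrogen N8 carries the cyanomethyl group, N5 in the middle of the nitrogen chain bears the formal positive charge, and the other end, N9, bears the formal negative charge. In `COC(=O)O[CH:1]=[C:2](C)C` C1 carries one hydrogen and the oxygen of the carbonate group, while C2 carries two methyl groups. Reading across the arrow, N8-C2 forms and N9-C1 forms. N8-N5 drops to a single bond, and C2-C1 drops to a single bond. The product `COC(=O)O[C@H:1]1[N:9]=[N:5][N:8](CC#N)[C:2]1(C)C` is a five-membered ring of C1, N9, N5, N8 and C2, with the cyanomethyl group on N8, two methyl groups on C2 and the carbonate oxygen on C1.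

The saddle point and the minima on both sides were optimised at B3LYP-D3(BJ)/def2-SVP, and every further level here is a single-point energy on those geometries. How high is the barrier to this ring? What value does each further level give on the same structures, and how large is the reaction energy at each?

Unless something else is named, barriers are counted from the separated molecules and given in electronic energy, in the gas phase, at B3LYP-D3(BJ)/def2-SVP. The calculation gives a barrier of 14.4 kcal/mol above the separated molecules, in electronic energy at B3LYP-D3(BJ)/def2-SVP in the gas phase. With the basis set exchanged, the first single point yields a barrier of 13.5 kcal/mol above the separated molecules, in electronic energy at B3LYP-D3(BJ)/6-31G(d)//B3LYP-D3(BJ)/def2-SVP in the gas phase. A second functional on the original basis set brings a barrier of 14.9 kcal/mol above the separated molecules, in electronic energy at PBE0-D3(BJ)/def2-SVP//B3LYP-D3(BJ)/def2-SVP in the gas phase. That second functional on a further basis set delivers a barrier of 18.7 kcal/mol above the separated molecules, in electronic energy at PBE0-D3(BJ)/def2-TZVP//B3LYP-D3(BJ)/def2-SVP in the gas phase. The third functional, on that further basis set, yields a barrier of 21.2 kcal/mol above the separated molecules, in electronic energy at ωB97M-V/def2-TZVP//B3LYP-D3(BJ)/def2-SVP in the gas phase.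

Now the reaction energies, in the same sequence. The optimised minima give a reaction energy that comes to -29.5 kcal/mol between the separate, relaxed molecules of the two sides, in electronic energy at B3LYP-D3(BJ)/def2-SVP in the gas phase. The first single point brings a reaction energy that comes to -30.7 kcal/mol between the separate, relaxed molecules of the two sides, in electronic energy at B3LYP-D3(BJ)/6-31G(d)//B3LYP-D3(BJ)/def2-SVP in the gas phase. The second yields a reaction energy that comes to -36.5 kcal/mol between the separate, relaxed molecules of the two sides, in electronic energy at PBE0-D3(BJ)/def2-SVP//B3LYP-D3(BJ)/def2-SVP in the gas phase. The third delivers a reaction energy that comes to -31.0 kcal/mol between the separate, relaxed molecules of the two sides, in electronic energy at PBE0-D3(BJ)/def2-TZVP//B3LYP-D3(BJ)/def2-SVP in the gas phase. The fourth gives a reaction energy that comes to -32.9 kcal/mol between the separate, relaxed molecules of the two sides, in electronic energy at ωB97M-V/def2-TZVP//B3LYP-D3(BJ)/def2-SVP in the gas phase.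

Each single-point barrier can now be set beside the barrier at the level of the geometry. In the first comparison, with B3LYP-D3(BJ)/def2-SVP as the reference, B3LYP-D3(BJ)/6-31G(d)//B3LYP-D3(BJ)/def2-SVP moves the barrier, counted from the separated molecules, by no more than 0.9 kcal/mol, in electronic energy in the gas phase: the two values count as about the same. In the second, with B3LYP-D3(BJ)/def2-SVP as the reference, PBE0-D3(BJ)/def2-SVP//B3LYP-D3(BJ)/def2-SVP moves the barrier, counted from the separated molecules, by no more than 0.5 kcal/mol, in electronic energy in the gas phase: the two values count as about the same. In the third, with B3LYP-D3(BJ)/def2-SVP as the reference, PBE0-D3(BJ)/def2-TZVP//B3LYP-D3(BJ)/def2-SVP gives a barrier, counted from the separated molecules, that is 4.3 kcal/mol higher, in electronic energy in the gas phase. In the fourth, with B3LYP-D3(BJ)/def2-SVP as the reference, ωB97M-V/def2-TZVP//B3LYP-D3(BJ)/def2-SVP gives a barrier, counted from the separated molecules, that is 6.8 kcal/mol higher, in electronic energy in the gas phase.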